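Notes to self on the isoxazoline ring closure `CC(C)[C:8]#[N+:3][O-:7].C/[CH:9]=[CH:1]/C=O>>CC(C)[C:8]1=[N:3][O:7][C@@H:1](C=O)[C@@H:9]1C`. Start with what sits where. In the nitrile oxide `CC(C)[C:8]#[N+:3][O-:7]`, C8 carries the isopropyl group and is joined to N3, which bears the formal positive charge; O7 is the terminal oxygen with the formal negative charge. In the enal `C/[CH:9]=[CH:1]/C=O`, C9 carries the methyl group and C1 carries the formyl group. C8-C9 forms and O7-C1 forms, so the ring of the product `CC(C)[C:8]1=[N:3][O:7][C@@H:1](C=O)[C@@H:9]1C` has the formyl carbon next to oxygen and the methyl carbon next to C8. The reacting atoms make a ring of five atoms at the transition state, and the formyl group there is given as s-cis to the reacting C9-C1 double bond.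

Now the estimate made from structures alone. The forecaster reasoned that the nitrile oxide is a reactive partner and that the formyl group makes the alkene readier to react. It reasoned that the isopropyl and methyl groups at the two carbons of the new carbon-carbon bond should cost something. The forecaster thought the s-cis form of the enal should cost something as well, and it expected conjugation at the transition state to give part of that back. For the reaction energy, the forecaster argued that pi bonding is traded for two sigma bonds in a five-membered ring, and it expected the lost conjugation between alkene and formyl group to take a bit away.

Convention for everything below: the level is ωB97M-V/def2-TZVP//B3LYP-D3(BJ)/def2-SVP in the gas phase and the energies are given in electronic energy, unless something else is named; a barrier is counted from the separated molecules. The climb comes out as a 12.5 kcal/mol barrier in electronic energy above the separated molecules at ωB97M-V/def2-TZVP//B3LYP-D3(BJ)/def2-SVP in the gas phase. The blind forecast of 12.5 kcal/mol for the barrier in electronic energy above the separated molecules at ωB97M-V/def2-TZVP//B3LYP-D3(BJ)/def2-SVP in the gas phase is exactly the calculated value and counts as a hit. For the overall energy change the calculation has a -44.2 kcal/mol reaction energy in electronic energy between the separate, relaxed molecules of the two sides at ωB97M-V/def2-TZVP//B3LYP-D3(BJ)/def2-SVP in the gas phase. On that quantity, the blind forecast of -40.0 kcal/mol for the reaction energy in electronic energy between the separate, relaxed molecules of the two sides at ωB97M-V/def2-TZVP//B3LYP-D3(BJ)/def2-SVP in the gas phase lies 4.2 kcal/mol over the calculated value.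

From where is the climb counted? The two partners can meet in a complex, and starting there the same saddle point stands for a 16.9 kcal/mol barrier in electronic energy above the complex of the two partners at ωB97M-V/def2-TZVP//B3LYP-D3(BJ)/def2-SVP in the gas phase. At the level of the geometry itself, counted from the complex of the two partners the barrier in electronic energy at B3LYP-D3(BJ)/def2-SVP in the gas phase is 6.9 kcal/mol higher than counted from the separated molecules. One caution: in a basis of this size each partner borrows the other's basis functions once the two are close, which lowers the complex and the transition state by a few kcal/mol against the separated molecules (basis-set superposition).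

Next question: what do other levels make of the same geometries? Side by side, keeping the structures of the saddle point and of the minima on both sides as B3LYP-D3(BJ)/def2-SVP gave them, the barrier in electronic energy above the separated molecules in the gas phase is 6.7 kcal/mol at B3LYP-D3(BJ)/def2-SVP, 6.7 kcal/mol at PBE0-D3(BJ)/def2-SVP, 10.3 kcal/mol at PBE0-D3(BJ)/def2-TZVP, 14.6 kcal/mol at ωB97X-D/def2-TZVP and 12.5 kcal/mol at ωB97M-V/def2-TZVP. Shifts against the level of the geometry come one at a time. To begin, in electronic energy in the gas phase, the change from B3LYP-D3(BJ)/def2-SVP to PBE0-D3(BJ)/def2-SVP//B3LYP-D3(BJ)/def2-SVP moves the barrier, counted from the separated molecules, by 0.1 kcal/mol, which counts as about the same. With the other basis, in electronic energy in the gas phase, the change from B3LYP-D3(BJ)/def2-SVP to PBE0-D3(BJ)/def2-TZVP//B3LYP-D3(BJ)/def2-SVP raises the barrier, counted from the separated molecules, by 3.7 kcal/mol. And finally, in electronic energy in the gas phase, the change from B3LYP-D3(BJ)/def2-SVP to ωB97X-D/def2-TZVP//B3LYP-D3(BJ)/def2-SVP raises the barrier, counted from the separated molecules, by 8.0 kcal/mol.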